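This case turns on one crowded ring corner. In `COC[C:8]1([C:7](C)=O)[CH:1]=[CH:2][CH:3]=[CH:6]1`, the ring carbon C8 carries no hydrogen and bears two groups: a methoxymethyl group and an acetyl group, attached through its carbonyl carbon, C7. Besides the carbonyl oxygen, C7 carries a methyl group. The ring neighbours of C8, namely C1 and C6, each carry one hydrogen, and each stands in one of the ring's drawn double bonds, C1-C2 and C3-C6.

The reaction as drawn is `COC[C:8]1([C:7](C)=O)[CH:1]=[CH:2][CH:3]=[CH:6]1>>COC[C:8]1=[CH:6][CH:3]=[CH:2][C@@H:1]1[C:7](C)=O`. C7-C1 forms and C7-C8 breaks. In the drawing, C8-C6 and C2-C3 rise to double bonds, and C1-C2 and C3-C6 drop to single bonds. The methoxymethyl group stays on C8, and C1 becomes the saturated ring carbon that holds the acetyl group.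

The step drawn here, read from left to right, is a [1,5]-sigmatropic shift of an acyl group around a cyclopentadiene ring.

The forecaster reasoned that the acetyl group would slide across a single edge of the ring, between the adjacent atoms C8 and C1. It expected a barrier below what an alkyl group would need. It also expected a real cost, because a sigma bond would have to break and the ring would have to rehybridise. The forecaster pictured a bridged transition state with C7 roughly midway between C8 and C1. It expected bond breaking and bond forming to proceed in step, with neither clearly ahead. The forecaster reasoned that no intermediate would appear and that the process would run as a single stage.

Two conventions apply to the discussion below. Throughout, unless something else is named, an energy here is an electronic energy at B3LYP-D3(BJ)/def2-SVP in the gas phase and a barrier is counted from the minimum at the reactant end of the path. Charges are IAO charges and bond orders are Wiberg bond orders in the IAO basis.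

The atoms to follow are C7 and its two ring partners. Taking C7 between C1 and C8, at 1% of the stretch of the path in which the bonds change, the electronic energy at B3LYP-D3(BJ)/def2-SVP in the gas phase is 4.3 kcal/mol above the minimum at the reactant end of the path, with C7-C1 at 2.25 Å (bond order 0.08), C7-C8 at 1.58 Å (0.85).

Where on this stretch does the transition state lie? The transition state is reached at 51% of the stretch of the path in which the bonds change. The blind forecast that the transition state would be central holds: early or late is judged here by the bond orders: on average the two forming and breaking bonds have come 49% of their way at the transition state (early under 40%, late over 60%), which makes it central; the place on the way, in per cent of the stretch, is a second measure.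

Do C7-C1 and C7-C8 change in one motion or one after the other? C7-C1 is half changed at 54% of the stretch of the path in which the bonds change, and C7-C8 is half changed at 49% of that stretch. Concerning the sequence, the blind forecast that the two bonds would change together along the path is left without a verdict here. The forecast that the path would run in one stage holds: along the path the bonds change in one stage.

How high is the transition state? The calculation gives a barrier that comes to 21.0 kcal/mol in electronic energy above the minimum at the reactant end of the path at ωB97M-V/def2-TZVP//B3LYP-D3(BJ)/def2-SVP in the gas phase. The path itself has a barrier that comes to 18.6 kcal/mol in electronic energy above the minimum at the reactant end of the path at B3LYP-D3(BJ)/def2-SVP in the gas phase. The blind forecast of 23.0 kcal/mol for the barrier in electronic energy above the minimum at the reactant end of the path at B3LYP-D3(BJ)/def2-SVP in the gas phase lies 4.4 kcal/mol over the calculated value.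

C7-C1 and C7-C8 come up once more beyond the transition state: at 97% of the stretch of the path in which the bonds change, the electronic energy at B3LYP-D3(BJ)/def2-SVP in the gas phase is 3.3 kcal/mol above the minimum at the reactant end of the path, with C7-C1 at 1.58 Å (bond order 0.87), C7-C8 at 2.26 Å (0.08). At 97% of that stretch the path is not yet at its end: the energy there lies 5.2 kcal/mol above the minimum at the product end of the path. The step as a whole has a reaction energy of -1.9 kcal/mol in electronic energy between the minima at the two ends of the path at B3LYP-D3(BJ)/def2-SVP in the gas phase.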